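Take the drawn step with me, and start with the groups on the reacting atoms: `C[C:2]#[N+:1][O-:7].Fc1ccc([C:5](c2ccccc2)=[S:8])cc1>>C[C:2]1=[N:1][O:7][C@@:5](c2ccccc2)(c2ccc(F)cc2)[S:8]1`. The step drawn here, read from left to right, is a 1,3-dipolar cycloaddition of a nitrile oxide to a thiocarbonyl group. What do you see on the left? The small molecule, `C[C:2]#[N+:1][O-:7]`, is the nitrile oxide, a chain of three atoms, C2, N1 and O7, with a triple bond C2-N1 and a single bond N1-O7. A methyl group sits on C2. N1 carries a formal plus charge and O7 a formal minus charge. The second molecule, `Fc1ccc([C:5](=[S:8])c2ccccc2)cc1`, holds the thiocarbonyl group, with a double bond S8-C5. Two aromatic rings sit on C5: a plain phenyl ring and a phenyl ring with a fluorine para to C5.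

And on the right? One molecule stands there, `C[C:2]1=[N:1][O:7][C@@:5](c2ccccc2)(c2ccc(F)cc2)[S:8]1`, with a ring of five atoms: C2, N1, O7, C5 and S8. Which bonds are new? Two bonds form: C2-S8 joins the carbon of the nitrile oxide to the sulfur, and O7-C5 joins the oxygen of the nitrile oxide to the thiocarbonyl carbon. What happens to the old multiple bonds? S8-C5 drops to a single bond, and C2-N1, triple on the left, is drawn double on the right. The product carries formal charges on neither N1 nor O7. C5 now bears four different groups, and the drawing gives it one configuration.

Both reaction energies are taken between the separate, relaxed molecules of the two sides, the reactant side's energy being taken off the product side's; the class is one in which two molecules become one; energies, geometries and harmonic frequencies alike come from B3LYP-D3(BJ)/def2-SVP, gas phase; free energies are for ideal gases at 298.15 K, each species at 1 atm. This step's reaction energy is -33.5 kcal/mol in electronic energy and -18.5 kcal/mol in free energy: a correction of +15.0 kcal/mol. By itself the entropy term is +13.5 kcal/mol: of two molecules' translation and rotation only one molecule's is left in the product; beside the entropy term stands +1.5 kcal/mol of zero-point energy and thermal enthalpy. Across all classes, over 22,021 computed steps in which two molecules become one (none larger than 28 non-hydrogen atoms), the middle one of the corrections is +18.1 kcal/mol; four in five stay between +16.1 kcal/mol and +19.7 kcal/mol; so a step of no known class is estimated by its electronic reaction energy plus 18.1 kcal/mol, with 2.0 kcal/mol as the margin. That count is mostly of cycloadditions, though, and a whole class of any kind can lie outside its margin, often at about 15 kcal/mol. +16.5 kcal/mol is the median correction of 71 counted steps of this one class; four in five of them lie from +15.3 kcal/mol to +18.0 kcal/mol; this step lies under that range. With the class known, add 16.5 kcal/mol to a further step's electronic reaction energy to get the one in free energy, with a margin of 1.5 kcal/mol, that range's farthest reach from its median; a margin here is on the correction alone, not on the reaction energy's own accuracy. Here the rule by the count of molecules yields -15.4 kcal/mol and the calculation -18.5 kcal/mol: a gap of 3.1 kcal/mol, outside that rule's margin of 2.0 kcal/mol. With the class known, -33.5 kcal/mol plus 16.5 kcal/mol comes to -17.0 kcal/mol, which leaves 1.5 kcal/mol to the computed -18.5 kcal/mol, inside the class's margin of 1.5 kcal/mol; here the class's rule comes nearer; since the class's margin is the longer side of the class's range, a step beyond the end nearer the median can still lie inside that margin. B3LYP-D3(BJ)/def2-SVP puts this step's electronic reaction energy too high: on the same geometries ωB97M-V/def2-TZVP gives -42.3 kcal/mol.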